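The forecaster thought at once of a cycloaddition in which the five-membered ring acts as the diene. It reasoned that the two carbons next to the ring oxygen would be the ends that bond to the alkene. I hold on to that thought and read the drawing myself. Partner A is `Br[c:8]1[cH:4][cH:2]o[cH:1]1`, which bears C1, C2, C4 and C8, and partner B is `O=[N+]([O-])/[CH:9]=[CH:7]/C(F)(F)F`, which bears C7 and C9. The whole change is `Br[c:8]1[cH:4][cH:2]o[cH:1]1.O=[N+]([O-])/[CH:9]=[CH:7]/C(F)(F)F>>O=[N+]([O-])[C@H:9]1[C@H:2]2O[C@H:1]([C:8](Br)=[CH:4]2)[C@@H:7]1C(F)(F)F`. C2-C9 forms and C1-C7 forms. C4-C8 rises to a double bond. C2-C4 drops to a single bond, C8-C1 drops to a single bond, C9-C7 drops to a single bond. The oxygen ends up as a bridge in the bicyclic product. The reacting atoms make a ring of six atoms at the saddle point, in the exo shape.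

Now the rest of the forecast. The forecaster reasoned that the ring would be the electron-rich side and the alkene the electron-poor side. It reasoned that the nitro group and the trifluoromethyl group should both pull electrons, so the barrier should come out below that of an unsubstituted pair. The forecaster argued that the nitro group would make C7 the electrophilic carbon. It thought that the bromine on C8 could help the neighbouring C1 to engage C7. The new bond at C7 was therefore expected to be the shorter one at the saddle point. The other new bond, at the carbon bearing the nitro group, was expected to be much longer there. The forecaster assumed that the ring's loss of its special stability would leave the reaction only weakly exothermic. It concluded that the saddle point should then lie in the middle of the path.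

I take the geometry next. I start with the bond at the nitro-bearing carbon. The optimised structure has a C2-C9 distance of 2.27 Å at the transition state. On this distance, the forecast of 2.70 Å for C2-C9 is 0.43 Å longer than the calculated value. I move to the other new bond. The same structure shows a C1-C7 distance of 2.02 Å. The forecast of 2.15 Å for C1-C7 is 0.13 Å longer than the calculated value and counts as a hit.

How far along are these bonds? I need a measure, and the bond orders are of Wiberg's kind, in the IAO basis and the charges are IAO charges, at B3LYP-D3(BJ)/def2-SVP. By that measure C2-C9 has covered 35% of the way to its product bond order at the transition state, and C1-C7 has covered 52% of the way to its product bond order. I also note that the two forming bonds have made 44% of their change in bond order on average. As to where the saddle point lies, the blind forecast that the transition state would be central holds: the saddle point is central.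

Charge is my next check. In the calculation partner A has given up 0.25 e of charge at the transition state.

The energy remains. A word on convention: what follows is electronic energy at ωB97M-V/def2-TZVP on geometries from B3LYP-D3(BJ)/def2-SVP in the gas phase wherever nothing else is named, with each barrier counted from the separated molecules. The climb comes out as a barrier of 13.0 kcal/mol in electronic energy above the separated molecules at ωB97M-V/def2-TZVP//B3LYP-D3(BJ)/def2-SVP in the gas phase. For this height, the blind forecast of 16.0 kcal/mol for the barrier in electronic energy above the separated molecules at ωB97M-V/def2-TZVP//B3LYP-D3(BJ)/def2-SVP in the gas phase lies 3.0 kcal/mol over the calculated value.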